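The forecaster saw the drawn structures, the bonds that change, the level, the medium and the question, and it saw no number of the calculation. The step as drawn is `CCC[C:6](COC/[CH:1]=[CH:7]/[CH:3]=[CH2:2])=[CH2:8]>>CCC[C@@:6]12COC[C@H:1]1[CH:7]=[CH:3][CH2:2][CH2:8]2`. As drawn, from left to right, this step is an intramolecular Diels-Alder reaction. The four-carbon unit C2, C3, C7, C1 runs from a terminal methylene carbon to the carbon that bears the ether chain, and its two double bonds are C2-C3 and C7-C1. C6 carries a propyl group and a double bond to the methylene carbon C8. A short chain of methylene, ether oxygen and methylene runs from C6 to C1, so the two reacting parts belong to one molecule. Two bonds form, C2-C8 and C1-C6. C3-C7 rises to a double bond, and C2-C3, C7-C1 and C8-C6 each drop to a single bond. The product holds a six-membered ring fused to a five-membered ring that contains the ether oxygen. C6 ends as a quaternary carbon with the propyl group on it. On this path the ring fusion is trans.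

From these structures the forecaster reasoned that neither partner carried a group able to polarize the frontier orbitals strongly. The barrier should then be ordinary for a thermal reaction of two unbiased partners. The tether should lower it somewhat, and the trans ring fusion and the substitution at C6 should raise it. The forecaster reasoned that C1-C6 would be the longer forming bond because C6 must become a quaternary centre beside the tether. The forecaster expected C2-C8 between the two terminal methylene carbons to form more readily and to be the shorter. With no strong electronic bias in sight, the transition state should lie roughly midway along the path with both new bonds partly formed.

Unless something else is named, barriers are counted from the minimum at the reactant end of the path and given in electronic energy, in the gas phase, at ωB97M-V/def2-TZVP//B3LYP-D3(BJ)/def2-SVP. For the passage from the open chain to the saddle point, the calculation gives a 23.2 kcal/mol barrier in electronic energy above the minimum at the reactant end of the path at ωB97M-V/def2-TZVP//B3LYP-D3(BJ)/def2-SVP in the gas phase. The blind forecast of 28.0 kcal/mol for the barrier in electronic energy above the minimum at the reactant end of the path at ωB97M-V/def2-TZVP//B3LYP-D3(BJ)/def2-SVP in the gas phase came out 4.8 kcal/mol too high. The whole step, from open chain to fused rings, comes with a -36.4 kcal/mol reaction energy in electronic energy between the minima at the two ends of the path at ωB97M-V/def2-TZVP//B3LYP-D3(BJ)/def2-SVP in the gas phase.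

The optimised saddle point has a single imaginary frequency of 464i cm-1. The link between the two methylene ends shows C2-C8 measuring 2.26 Å at the transition state. The forecast of 2.15 Å for C2-C8 came out 0.11 Å too short, which counts as a hit. The link at the quaternary centre shows C1-C6 measuring 2.23 Å. The forecast of 2.45 Å for C1-C6 came out 0.22 Å too long. The finished bonds show C2-C8 measuring 1.54 Å at the product end of the path and C1-C6 measuring 1.55 Å.

How far have the bonds come at the saddle point? Bond orders are Wiberg bond orders in the IAO basis and charges are IAO charges, at B3LYP-D3(BJ)/def2-SVP. The three old double bonds show a C2-C3 bond order of 1.51 at the transition state, a C7-C1 bond order of 1.48 and a C8-C6 bond order of 1.49. The forming pair stands at a C2-C8 bond order of 0.39 and a C1-C6 bond order of 0.32. C2-C8 has covered 38% of the way to its product bond order, and C1-C6 has covered 34% of the way to its product bond order. On average the two forming bonds stand at 36% of their change in bond order. Along the path the bonds change in one stage. The blind forecast that the transition state would be central does not hold: the saddle point is early.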